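The groups around the reacting atoms can be read from the drawing: `Fc1c(cccc1)CN(c1cc(C(O)=O)c(OC[CH:4]=[CH2:2])[c:7]c1)Cc1ccccc1F>>OC(c1c2OC[CH:4][CH2:2][c:7]2cc(c1)N(Cc1ccccc1F)Cc1ccccc1F)=O`. C7 is the radical carbon of the benzene ring. One of its ring neighbours carries the allyloxy oxygen, and the other carries a hydrogen. That oxygen bears a methylene group bonded to C4, and C4 is double-bonded to the terminal methylene carbon C2. The carboxylic acid group sits on the ring carbon on the other side of the oxygen-bearing carbon, and the amino group with its two fluorobenzyl groups stands meta to C7. In kind, the step is an attack of an aryl radical on an allyl group that closes a six-membered ring. C2-C7 forms, and C2-C4 becomes a single bond. In the product the radical centre is on C4.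

The forecaster reasoned that an aryl radical would be very reactive and poorly stabilised, and it expected a strongly exothermic addition with an early transition state. An early transition state should leave the forming bond long. The forecaster thought that the short tether would make it hard for the radical orbital to reach C2 along a good approach angle. It reasoned that ring closure would freeze the rotations around the tether, and it expected this to add to the free energy barrier.

The saddle point shows a C2-C7 length of 2.33 Å at the saddle point, beside C2-C4 of length 1.34 Å at the saddle. Against these stand C2-C4 at 1.32 Å at the start of the path and C2-C4 at 1.49 Å in the path's last minimum. The new bond appears as C2-C7 at 1.51 Å at the product end of the path. The blind forecast of 2.30 Å for C2-C7 at the saddle ended up 0.03 Å too short.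

How large is the barrier? Values are gas-phase free energy (low modes after Grimme, 1 atm and 298 K), counted from the minimum at the start of the path. Both geometries and energies stem from OrbMol v2, a neural network potential. The computation finds an 8.1 kcal/mol barrier. The blind guess of 10.5 kcal/mol for the barrier was 2.4 kcal/mol too high. The overall balance of the step comes to a -35.9 kcal/mol reaction energy from the first minimum to the last. A single initial conformer lies behind the barrier. The potential was built to copy ωB97M-V/def2-TZVPD.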